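`[H]/N=[CH:4]\[C:2](N)=[CH:1]/C`

Read the drawing from the imine end: C4 carries a hydrogen, H4, and a double bond to an imine nitrogen with its own hydrogen; its neighbour C2 carries an amino group and a double bond to C1; and C1 carries one hydrogen and a methyl group: `[H]/N=[CH:4]\[C:2](N)=[CH:1]/C>>[H]/N=[C:4]1\[CH:2](N)[CH:1]1C`. A carbon-carbon bond forms, a carbon-hydrogen bond forms, a carbon-hydrogen bond breaks and a carbon-carbon double bond becomes a single bond: this step and the other members of its class, steps that start from one molecule, taken from a public data set and computed anew, share this pattern of bonds. For the class it counts which bonds change and which of them share an atom, nothing else in the molecule; no member has more than 9 non-hydrogen atoms.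

The starting molecule `[H]/N=[CH:4]\[C:2](N)=[CH:1]/C` is an open chain, an imine whose carbon C4 is joined directly to the alkene carbon C2. Two bonds form and one breaks. The hydrogen H4 leaves C4, where C4-H4 breaks, and ends up on C2, where C2-H4 forms. In the same step C4-C1 forms, and C2-C1 drops to a single bond. At the saddle point the reacting atoms C1, C2, C4 and H4 form a ring of four atoms. The product `[H]/N=[C:4]1/[CH:1](C)[CH:2]1N` has a new three-membered carbon ring made of C1, C2 and C4. In that ring C4 now bears only the imine nitrogen, C2 bears the amino group and the former H4, and C1 bears its hydrogen and the methyl group.

On geometries from B3LYP-D3(BJ)/def2-SVP throughout: electronic energies in the gas phase, with barriers from the minimum at the reactant end of the path. From B3LYP/def2-SVP to B3LYP-D3(BJ)/def2-SVP this step's barrier goes from 89.3 kcal/mol to 90.1 kcal/mol: by +0.8 kcal/mol. The class's own record, 53 steps computed alike: a median move of +0.1 kcal/mol, eight of ten from -0.6 kcal/mol to +0.7 kcal/mol: this step lies over the upper end of that span. In the median the class hardly moves, by +0.1 kcal/mol: what matters is the allowance; what carries over to a next step computed alike is the barrier at B3LYP/def2-SVP plus the class's median, with an allowance of 0.7 kcal/mol, as an estimate of the barrier at B3LYP-D3(BJ)/def2-SVP: the sum lay that near in eight of ten or more of the steps counted. If nothing is added, this step's barrier at B3LYP/def2-SVP is 0.8 kcal/mol off the one at B3LYP-D3(BJ)/def2-SVP; adding the median gives 89.4 kcal/mol and leaves 0.7 kcal/mol: within the allowance; that allowance is the span's longer side from the median: a step can lie beyond the end nearer the median and within the allowance. This step is itself among the 53 steps counted.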